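Look first at what sits on the reacting atoms. You have two molecules, the azide `C=C[N:1]=[N+:7]=[N-:5]` and the alkene `C1CC[C:8](=[CH2:4])C1`. Which atoms matter in the azide? N1 carries the vinyl group, N5 is the bare terminal nitrogen, and N7 stands between them. And in the alkene? C4 is a methylene end with two hydrogens, while C8 sits in a ring of five carbon atoms and has two ring arms on it. So each partner has a substituted end and an unsubstituted end, and you can join them in two ways.

Here is the first way, the path called substituted carbon at terminal nitrogen: `C=C[N:1]=[N+:7]=[N-:5].C1CC[C:8](=[CH2:4])C1>>C=C[N:1]1[N:7]=[N:5][C:8]2(CCCC2)[CH2:4]1`. N1-C4 and N5-C8 form, and the product is `C=CN1CC2(CCCC2)N=N1`. Here is the second way, the path called substituted carbon at substituted nitrogen: `C=C[N:1]=[N+:7]=[N-:5].C1CC[C:8](=[CH2:4])C1>>C=C[N:1]1[N:7]=[N:5][CH2:4][C:8]12CCCC2`. N1-C8 and N5-C4 form, and the product is `C=C[N:1]1[N:7]=[N:5][CH2:4][C:8]12CCCC2`. In each case two bonds form and a new ring of five atoms closes. C8 ends up as a spiro carbon shared by both rings, and C4-C8 and N1-N7 each drop to a single bond.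

Which way would you bet from the structures alone? The forecaster reasoned that the alkene would supply the occupied orbital and the azide the accepting orbital. It reasoned that the larger coefficients would lie on N5 and C4, and that the best match would join those two atoms. The forecaster argued that a polar picture would lead to the same pairing, with C8 backed by its two ring arms and paired with N1. A cost was expected from setting C8 beside the vinyl-bearing N1, and the forecaster judged that this cost would trim the electronic preference. The forecaster expected that the substituted carbon at substituted nitrogen path would have the lower barrier, and it guessed a size for the gap.

Now the barriers: energies are given in electronic energy at ωB97M-V/def2-TZVP//B3LYP-D3(BJ)/def2-SVP in the gas phase, unless something else is named, and a barrier is counted from the separated molecules. The blind forecast that the substituted carbon at substituted nitrogen path would have the lower barrier holds: the barrier in electronic energy above the separated molecules at ωB97M-V/def2-TZVP//B3LYP-D3(BJ)/def2-SVP in the gas phase on the substituted carbon at substituted nitrogen path, 20.4 kcal/mol, is lower than that on the substituted carbon at terminal nitrogen path, 21.9 kcal/mol. Put as a gap, the barrier in electronic energy above the separated molecules at ωB97M-V/def2-TZVP//B3LYP-D3(BJ)/def2-SVP in the gas phase of the substituted carbon at terminal nitrogen path lies 1.5 kcal/mol above that of the substituted carbon at substituted nitrogen path. The substituted carbon at substituted nitrogen path is favoured over the substituted carbon at terminal nitrogen path, of the paths computed. As for the size of that gap, the blind forecast of 2.0 kcal/mol for the gap by which the substituted carbon at substituted nitrogen path would lie below the other, both barriers taken in electronic energy above the separated molecules at ωB97M-V/def2-TZVP//B3LYP-D3(BJ)/def2-SVP in the gas phase, came out 0.5 kcal/mol too large, which counts as a hit.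

Now go to the saddle points themselves. In each of them the reacting atoms form a ring of five atoms. Keep one convention in mind for what comes next: the bond orders are of Wiberg's kind, in the IAO basis, at B3LYP-D3(BJ)/def2-SVP. How far have the new bonds come? Take the substituted carbon at substituted nitrogen path: N1-C8 has made 29% of its change in bond order at the transition state of the substituted carbon at substituted nitrogen path, and N5-C4 has made 42% of its change in bond order. Then take the substituted carbon at terminal nitrogen path: N1-C4 has made 33% of its change in bond order at the transition state of the substituted carbon at terminal nitrogen path, and N5-C8 has made 35% of its change in bond order.

What do you get for each saddle point as a whole? The mean share of their change in bond order that the two forming bonds have made at the transition state of the substituted carbon at substituted nitrogen path, 36%, and that at the transition state of the substituted carbon at terminal nitrogen path, 34%, are about the same. On its place along the path, the transition state is early in both paths. How even is the progress of the two new bonds? The synchronicity at the transition state of the substituted carbon at substituted nitrogen path, 0.82, is smaller than that at the transition state of the substituted carbon at terminal nitrogen path, 0.97.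

What do the two products come to, measured from the starting molecules? The reaction energy in electronic energy between the separate, relaxed molecules of the two sides at ωB97M-V/def2-TZVP//B3LYP-D3(BJ)/def2-SVP in the gas phase on the substituted carbon at substituted nitrogen path, -32.4 kcal/mol, is higher than that on the substituted carbon at terminal nitrogen path, -34.6 kcal/mol. And what of the barriers at the level used for the geometries? The barrier in electronic energy above the separated molecules at B3LYP-D3(BJ)/def2-SVP in the gas phase on the substituted carbon at substituted nitrogen path, 13.6 kcal/mol, is lower than that on the substituted carbon at terminal nitrogen path, 14.8 kcal/mol.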